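Look at the bonds to be made in `C/[N+:2]([CH2-:8])=[CH:4]\C#N.C[C:1]#[C:7]CO>>C[N:2]1[CH2:8][C:7](CO)=[C:1](C)[C@@H:4]1C#N`: C4-C1 and C8-C7 are the new ones, and which bonds have to give up order for them? The step drawn here, read from left to right, is a 1,3-dipolar cycloaddition of an azomethine ylide to an alkyne.

Take the two molecules one at a time. On the left you have the ylide. Its nitrogen, N2, carries a formal positive charge and a methyl group, and it has a single bond to C8 and a double bond to C4. C8 is a methylene carbon with a formal negative charge. C4 bears one hydrogen and a cyano group. The two carbon ends of the ylide are therefore C8 and C4, with N2 between them.

What about the partner? It is an alkyne with a triple bond between C1 and C7. C1 bears a methyl group, and C7 bears a hydroxymethyl group, so you can tell the two ends of the triple bond apart. Which end meets which? As drawn, C4 bonds to C1, the carbon with the methyl group, and C8 bonds to C7, the carbon with the hydroxymethyl group. C1-C7 drops to a double bond, and N2-C4 drops to a single bond.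

What is new in the product? It holds a five-membered ring of N2, C8, C7, C1 and C4, and the ring double bond joins C1 and C7. Neither N2 nor C8 has a formal charge any more, and C4 is now a stereocentre, bearing its hydrogen and its cyano group.

The geometries come from B3LYP-D3(BJ)/def2-SVP; the barriers, electronic energies in the gas phase, count from the complex of the two partners. From the separated molecules this step's barrier at B3LYP-D3(BJ)/def2-SVP reads 0.0 kcal/mol; they first bind to a complex 7.4 kcal/mol below them, and from that complex the barriers here are counted. The depth of the complex is no sharp number here: in a double-zeta basis close partners borrow each other's basis functions, and that lowers both the complex and the transition state by a few kcal/mol against the separated molecules. At B3LYP-D3(BJ)/def2-SVP this step's barrier is 7.4 kcal/mol, at ωB97M-V/def2-TZVP 8.1 kcal/mol: a move by +0.7 kcal/mol. Its class, 137 steps computed alike, has a median of +1.1 kcal/mol for that change, with eight of ten from 0.0 kcal/mol to +1.7 kcal/mol: this step lies inside that span. The barrier at B3LYP-D3(BJ)/def2-SVP with the class's median added came within 1.1 kcal/mol of the barrier at ωB97M-V/def2-TZVP in eight of ten or more of these steps: allow for as much on a next step of the class. This step's own sum, 8.5 kcal/mol, misses its barrier at ωB97M-V/def2-TZVP by 0.4 kcal/mol: within the allowance; with nothing added the two barriers lie 0.7 kcal/mol apart; this step is one of the 137 steps counted.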